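In `C(C)(C)=CCc1cc(-c2c(OC)c3oc4c([c:7]c(c(c4)OC)OC[CH:5]=[CH2:8])c3c(OC)c2)cc(OC)c1O>>CC(=CCc1cc(-c2c(c3c(c4c(cc(OC)c5OC[C@@H:5]([CH2:8])[c:7]45)o3)c(OC)c2)OC)cc(OC)c1O)C`, C7 is a bare ring carbon of the fused core: it carries the radical and no hydrogen. One neighbour of C7 is a ring-fusion carbon. The other bears the ether oxygen of the allyl group, and the next ring carbon beyond that bears a methoxy group. The oxygen is joined through a methylene to C5, the inner alkene carbon, which is double-bonded to C8, the terminal methylene. The outer aryl ring, with its hydroxyl, its methoxy group and its dimethylallyl chain, is drawn the same on both sides.

In the product, C7 is bonded to the inner alkene carbon. The new bond C5-C7 forms, C8-C5 becomes a single bond, and the radical is drawn on C8. No bond breaks. In kind, the step is an attack of an aryl radical on an allyl group that closes a five-membered ring.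

How close are C5 and C7 in the transition structure, and how much has the alkene bond stretched there? The transition state has a C5-C7 length of 2.32 Å in the transition structure, against C5-C7 measuring 1.52 Å at the path's end. The alkene bond reads as C8-C5 measuring 1.32 Å in the path's first minimum, then C8-C5 measuring 1.34 Å at the transition state and C8-C5 measuring 1.49 Å at the product end.

How high is the climb to that geometry, and where does the step finish? The origin of both energies and geometries is a neural network potential, OrbMol v2. For the energies, values are gas-phase electronic energy, counted from the reactant-side minimum. The ring closure has a barrier that comes to 2.6 kcal/mol. The calculation puts the step at a reaction energy that comes to -35.1 kcal/mol from the first minimum to the last. The path began from one initial conformer. The potential imitates ωB97M-V with def2-TZVPD.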